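Start where nothing has yet changed, with two separate molecules. One is `C=CC[N+:4](=[CH2:3])[O-:1]`: a nitrogen, N4, that carries a formal positive charge, an allyl group, a double bond to the methylene carbon C3 and a single bond to O1, which carries the formal negative charge. The other is `CC(=O)O[CH:5]=[CH2:8]`: a vinyl group whose inner carbon C5 bears the acetate oxygen and whose outer carbon C8 is a plain methylene end. The product is `C=CC[N:4]1[CH2:3][C@@H:5](OC(C)=O)[CH2:8][O:1]1`, a saturated ring of five atoms as drawn, made of O1, N4, C3, C5 and C8.

What has to happen can be read from these drawings. C3-C5 forms and O1-C8 forms. C3-N4 drops to a single bond, and C5-C8 drops to a single bond. The allyl group and the acetate group are the same on both sides of the arrow. At the saddle point the reacting atoms form a ring of five atoms, and the arrangement is endo.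

A sceptic does not stop at the drawing. How many stages does the path have? Where on it does the transition state lie? How long are the two new bonds there, and what does the climb cost? None of these can be read off a structure, and each needs a number.

Before any number, its meaning has to be fixed. For what follows, bond orders are Wiberg bond orders in the IAO basis and charges are IAO charges. As for the energies, unless something else is named, an energy here is an electronic energy at B3LYP-D3(BJ)/def2-SVP in the gas phase, and a barrier is counted from the complex of the two partners.

Take the question of stages. According to the calculation, the path has a single stage. That leaves one saddle point to locate, and what must be known there is the distance across each of the two gaps, from C3 to C5 and from O1 to C8, along with the bond order in each. In the optimised path, 47% into the stretch of the path in which the bonds change, the electronic energy at B3LYP-D3(BJ)/def2-SVP in the gas phase stands at 13.0 kcal/mol above the complex of the two partners; C3-C5 is 2.12 Å long (bond order 0.41), O1-C8 is 2.12 Å long (0.36). On the location itself, judged by how far the bond changes have come, the transition state is early.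

How much weight can the height of this saddle point bear? A single method is a single opinion, and a sceptic asks for another. The path's own level gives a barrier in electronic energy above the complex of the two partners at B3LYP-D3(BJ)/def2-SVP in the gas phase that comes to 13.0 kcal/mol. A single-point energy on the same geometry gives a barrier in electronic energy above the complex of the two partners at ωB97M-V/def2-TZVP//B3LYP-D3(BJ)/def2-SVP in the gas phase that comes to 16.1 kcal/mol.

Next, how does each new bond pass through the middle of its own change? The computed bond orders say that C3-C5 reaches half of its change at 52% of the stretch of the path in which the bonds change, and that O1-C8 reaches half of its change at 57% of that stretch.

What remains is the product end. There the things to look at are whether the two contacts have reached the lengths of ordinary single bonds in a ring, and where the energy stands against the starting complex. At that end, 100% into the stretch of the path in which the bonds change, the electronic energy at B3LYP-D3(BJ)/def2-SVP in the gas phase stands at 19.7 kcal/mol below the complex of the two partners; C3-C5 is 1.58 Å long (bond order 0.94), O1-C8 is 1.58 Å long (0.88).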